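The groups at the reacting carbons can be read off `O=[N+]([O-])/[CH:7]=[CH:2]/[CH:4]=[CH2:3].O=C/[CH:1]=[CH:9]/C(F)(F)F>>O=C[C@@H:1]1[CH2:3][CH:4]=[CH:2][C@@H:7]([N+](=O)[O-])[C@H:9]1C(F)(F)F`: a nitro group sits on C7, a formyl group on C1 and a trifluoromethyl group on C9.

The step drawn here, read from left to right, is a Diels-Alder reaction.

What is each molecule? `[CH2:3]=[CH:4]/[CH:2]=[CH:7]/[N+](=O)[O-]` is a diene, a chain of the four carbons C7, C2, C4 and C3, with the double bonds C2-C7 and C3-C4 joined through the single bond C4-C2. The end C7 bears the nitro group and one hydrogen, and the other end, C3, is a methylene end. `O=C/[CH:1]=[CH:9]/C(F)(F)F` is an aldehyde with one carbon-carbon double bond, C1-C9, drawn trans. Each carbon of that double bond bears one hydrogen and one group. Both molecules are neutral overall, and the formal charges stand within the nitro group alone.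

Which bonds change? Two bonds form, C3-C1 and C7-C9, each joining an end of the diene to a carbon of the aldehyde's double bond. The methylene end C3 is joined to the carbon with the formyl group, and C7 to the carbon with the trifluoromethyl group. C3-C4, C2-C7 and C1-C9 each drop to a single bond, and C4-C2 rises to a double bond.

What shape does the saddle point have? There the reacting atoms form a ring of six atoms, and the transition state is exo, with the formyl group s-cis to the double bond C1-C9.

What is new in `O=C[C@@H:1]1[CH2:3][CH:4]=[CH:2][C@@H:7]([N+](=O)[O-])[C@H:9]1C(F)(F)F`? A ring of six carbons is new, with its one double bond at C4-C2. C1 bears the formyl group, C7 the nitro group and C9 the trifluoromethyl group, and each of these three carbons is a stereocentre with one hydrogen. C3 is a ring methylene.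

Both barriers are electronic energies in the gas phase, counted from the separated molecules, on geometries from B3LYP-D3(BJ)/def2-SVP. 21.4 kcal/mol at B3LYP/def2-SVP, 9.7 kcal/mol at B3LYP-D3(BJ)/def2-SVP: this step's barrier moves by -11.7 kcal/mol between the two. Among the 3,831 steps of its class computed alike the median move is -10.5 kcal/mol; between -12.3 kcal/mol and -9.0 kcal/mol lie eight of ten: this step lies inside that span. Add the class's median to a barrier at B3LYP/def2-SVP: in eight of ten or more of these steps the sum lay within 1.8 kcal/mol of the barrier at B3LYP-D3(BJ)/def2-SVP; on a next step of the class allow for as much. Tried on this step: 10.9 kcal/mol expected, 9.7 kcal/mol found at B3LYP-D3(BJ)/def2-SVP: off by 1.2 kcal/mol, inside the allowance.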